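What becomes of this unsaturated hydrazide in the step drawn here, and what does its barrier say about a next step of the same class?

Take the groups on the reacting atoms from the reaction as drawn, `C/[CH:2]=[C:6](/C)[C:5](=[O:3])[NH:4]N>>C[C@@H:2]([C:6](C)=[C:5]=[O:3])[NH:4]N`. C2 is an alkene carbon and carries a methyl group and one hydrogen. C6, its partner across the double bond, carries a second methyl group and the carbonyl carbon C5. C5 bears the oxygen O3 and the nitrogen N4, and N4 carries one hydrogen and a terminal amino group. The molecule is an open-chain hydrazide, with a methyl group on each alkene carbon.

The steps of its class are taken from two public data sets and computed anew: those in which the same pattern of bonds between the same elements forms, breaks and changes in order.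

Now to the bonds of the step. The nitrogen N4 exchanges one carbon partner for another: N4-C5 breaks and N4-C2 forms. C6-C2 drops to a single bond, and C5-C6 rises to a double bond. N4 keeps its hydrogen and its amino group throughout, and no atom enters or leaves, so reactant and product are isomers. At the saddle point, four of the five labelled atoms form a ring, and outside it lies C5-O3, which is drawn as a double bond on both sides and changes only in its computed order. The product, `C[C:6](=[C:5]=[O:3])[C@H:2](C)[NH:4]N`, is a ketene. C5 now bears just C6 and O3, each by a double bond, while C2 has become a stereocentre with a hydrogen, a methyl group, N4 and C6 around it.

On geometries from B3LYP-D3(BJ)/def2-SVP throughout: electronic energies in the gas phase, with barriers from the minimum at the reactant end of the path. Between B3LYP/def2-SVP and B3LYP-D3(BJ)/def2-SVP this step's barrier moves by +0.1 kcal/mol: from 59.1 kcal/mol to 59.2 kcal/mol. That move has a median of -0.4 kcal/mol in its class (181 steps computed alike) and runs from -1.1 kcal/mol to +0.1 kcal/mol in eight of ten: this step lies at the upper edge of that span. Between B3LYP/def2-SVP and B3LYP-D3(BJ)/def2-SVP the class's median move is small, -0.4 kcal/mol: on a next step of this class computed alike it is the allowance that counts: 0.7 kcal/mol around the barrier at B3LYP/def2-SVP with the median added, as in eight of ten or more of these steps. On this step itself 59.1 kcal/mol with the median added gives 58.7 kcal/mol, 0.5 kcal/mol from the 59.2 kcal/mol at B3LYP-D3(BJ)/def2-SVP: within that allowance; without the median added the miss is 0.1 kcal/mol; this step is one of the 181 steps counted.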